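Take the four-membered ring ketone `C[C:4]1=[C:7](C)[C@@H:5](c2cccnc2)[C:8]1=O` and open it: two paths leave from this ring, and they break the same bond. The ring atoms are C4, C7, C5 and C8. C8 carries the carbonyl oxygen, C4 and C7 each carry a methyl group and share the ring double bond, and C5 carries one hydrogen and the pyridyl group. The paths differ in the geometry of the alkene in the product, and each is named for that alkene. One is drawn as `C[C:4]1=[C:7](C)[C@@H:5](c2cccnc2)[C:8]1=O>>C[C:4](/[C:7](C)=[CH:5]/c1cccnc1)=[C:8]=O` and is the E-alkene path. The other is drawn as `C[C:4]1=[C:7](C)[C@H:5](c2cccnc2)[C:8]1=O>>C[C:4](/[C:7](C)=[CH:5]\c1cccnc1)=[C:8]=O` and is the Z-alkene path. The starting rings in the two drawings are mirror images, and either enantiomer can take either path.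

Read the two drawings from left to right. C8-C5 breaks, and with that bond gone the ring is an open chain of four carbons, running C8, C4, C7, C5. C4-C7 drops to a single bond. C7-C5 rises to a double bond, and this is the alkene that gives each path its name. C8-C4 gains double-bond character, and C8 is now the middle carbon of a ketene, bonded to C4 and to the oxygen. The methyl groups, the oxygen and the pyridyl group stay on the atoms that held them. The two products part ways at C7-C5: in the E-alkene the pyridyl group stands across that double bond from C4, in the Z-alkene on the same side as C4.

That leaves several things open for a chemist looking at the ring. Which of the two paths has the smaller barrier, and by how much? How do the two ketene products lie against the ring? How far along its path does each transition state stand? And do the two carbons of the breaking bond carry different charges at the two transition states?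

Before the answers, the terms of the comparison. What follows is electronic energy at ωB97M-V/def2-TZVP on geometries from B3LYP-D3(BJ)/def2-SVP in the gas phase wherever nothing else is named, with each barrier counted from the minimum at the reactant end of the path. By bond order is meant the Wiberg bond order in the IAO basis, by charge the IAO charge, at B3LYP-D3(BJ)/def2-SVP.

Each path runs from the ring through its own transition state to the open chain. In the calculation, from the Z-alkene path to the E-alkene path the barrier in electronic energy above the minimum at the reactant end of the path at ωB97M-V/def2-TZVP//B3LYP-D3(BJ)/def2-SVP in the gas phase goes down by 3.5 kcal/mol, from 30.7 kcal/mol to 27.2 kcal/mol. Set side by side, the E-alkene path is favoured over the Z-alkene path, of the paths computed.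

Now the other end of each path, the ketene against the ring. The reaction energy in electronic energy between the minima at the two ends of the path at ωB97M-V/def2-TZVP//B3LYP-D3(BJ)/def2-SVP in the gas phase on the Z-alkene path, 6.4 kcal/mol, and that on the E-alkene path, 6.8 kcal/mol, are about the same.

Then comes the place of each transition state on the road from ring to chain. On that road, the E-alkene transition state is central, while the Z-alkene transition state is late.

Next, the charges on the two atoms of the bond that is breaking, one the carbonyl carbon and the other the carbon with the pyridyl group. On the carbonyl side, the charge on C8 at the Z-alkene transition state, 0.41 e, is more positive than that at the E-alkene transition state, 0.38 e. On the pyridyl side, the charge on C5 at the Z-alkene transition state, -0.23 e, and that at the E-alkene transition state, -0.24 e, are about the same.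

One more look at the barriers, this time from the energies of the same calculation that optimised the geometries. Here the calculation shows a 22.7 kcal/mol barrier in electronic energy above the minimum at the reactant end of the path at B3LYP-D3(BJ)/def2-SVP in the gas phase on the E-alkene path. Beside it stands a 26.6 kcal/mol barrier in electronic energy above the minimum at the reactant end of the path at B3LYP-D3(BJ)/def2-SVP in the gas phase on the Z-alkene path.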